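Start with what the drawing itself commits us to: `CO[Si:2]OC.Fc1c(F)c(F)c([SiH3:4])c(F)c1F>>CO[SiH:2](OC)[SiH2:4]c1c(F)c(F)c(F)c(F)c1F`. Si2 carries two methoxy groups through oxygen and has no other substituent. Si4 carries H4, two further hydrogens and a ring with five fluorine atoms, bonded to Si4 directly. Partner A is `CO[Si:2]OC`, which bears Si2, and partner B is `Fc1c(F)c(F)c([SiH3:4])c(F)c1F`, which bears Si4 and H4. As drawn, from left to right, this step is an insertion of a silylene into the Si-H bond of a hydrosilane. Comparing the two sides, Si2-Si4 and Si2-H4 are new and Si4-H4 is lost, so two bonds form and one breaks. The methoxy groups and the ring stay where they are.

Nothing on the drawing tells how these three changes are arranged. Is there one passage over one saddle point, or a stop on the way? How far has each bond travelled at the top? Which partner gives electrons? How high is the top, and where does the step end?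

Take the path itself. The path has a single stage, and its saddle point carries a single imaginary frequency of 494i cm-1. What do the distances look like there? The optimised structure has Si2-Si4 at 2.39 Å and Si2-H4 at 1.85 Å and Si4-H4 at 1.70 Å at the transition state. A distance needs a yardstick. Here the yardsticks are Si4-H4 measuring 1.49 Å at the reactant end of the path, Si2-Si4 measuring 2.34 Å at the product end of the path and Si2-H4 measuring 1.50 Å.

How far has each bond come in its own terms? For that measure, bond orders are Wiberg bond orders in the IAO basis and charges are IAO charges, at B3LYP-D3(BJ)/def2-SVP. Si2-Si4 has covered 74% of the way to its product bond order at the transition state, while Si2-H4 has covered 54% of the way to its product bond order. Si4-H4 has covered 58% of the way to its product bond order. As for the comparison between bonds, Si2-Si4 is further along than Si2-H4 at the transition state, and at the transition state, Si2-Si4 is further along than Si4-H4. Where does that leave the saddle point between reactant and product? On average the three forming and breaking bonds stand at 62% of their change in bond order at the transition state, and the saddle point is late.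

Now the electrons: which way do they move as the partners meet? Partner A has given up 0.10 e of charge at the transition state, and partner B has taken up 0.10 e of charge at the transition state. And the frontier orbitals of the two partners? The gap from the HOMO of partner A to the LUMO of partner B at B3LYP-D3(BJ)/def2-SVP, 5.2 eV, is smaller than the gap from the HOMO of partner B to the LUMO of partner A at B3LYP-D3(BJ)/def2-SVP, 6.3 eV.

Now the height, with a sceptic's eye on how much it depends on the method. Unless something else is named, an energy here is a free energy (low modes after Grimme, 1 M) at ωB97M-V/def2-TZVP on geometries from B3LYP-D3(BJ)/def2-SVP in the gas phase and a barrier is counted from the complex of the two partners. Level after level on the same structures (the saddle point and the minima on both sides, from B3LYP-D3(BJ)/def2-SVP), the barrier in free energy (low modes after Grimme, 1 M) above the complex of the two partners in the gas phase reads 33.6 kcal/mol at B3LYP-D3(BJ)/def2-SVP, 32.2 kcal/mol at B3LYP/6-31G(d), 34.5 kcal/mol at B3LYP-D3(BJ)/6-31G(d), 34.2 kcal/mol at M06-2X/6-311+G(d,p) and 30.1 kcal/mol at ωB97M-V/def2-TZVP. Where the step ends is the last thing to settle, and the calculation has a -19.9 kcal/mol reaction energy at ωB97M-V/def2-TZVP//B3LYP-D3(BJ)/def2-SVP in the gas phase, in free energy (low modes after Grimme, 1 M), between the minima at the two ends of the path.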